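A: Start with what is drawn: `C/[CH:2]=[CH:6]\[CH2:5][O:8]/[CH:3]=[CH:4]/F`. C2 carries a methyl group and is doubly bonded to C6. C6 is joined to the methylene carbon C5, and C5 hangs on the ether oxygen O8. On the other side of O8 comes C3, doubly bonded to C4, and C4 bears the fluorine.

B: And the product?

A: `C[C@@H:2]([CH:6]=[CH2:5])[C@H:4](F)[CH:3]=[O:8]`. C4-C2 forms and O8-C5 breaks. C3-O8 rises to a double bond, which gives the aldehyde, and C5-C6 rises to a double bond, which gives the vinyl group. C4-C3 drops to a single bond, and C6-C2 drops to a single bond. The six reacting atoms make up the ring of the transition state, a chair.

B: So the methyl group and the fluorine sit on the two carbons that get joined. What would one say without any numbers?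

A: A forecaster who saw only the structures expected the methyl group on C2 to add something to the barrier of the unsubstituted ether. It reasoned that the fluorine on C4 would take something away again. Its estimate for the barrier should therefore stay close to the value it assumed for the parent.

B: And the sequence of the two bonds?

A: The forecaster reasoned that the carbonyl group growing at C3 and O8 would support the cleavage. It thought that fluorine should make C4 a poorer nucleophile, so that the carbon-carbon bond would come afterwards. The forecaster judged that the transition state would be central. It pictured one pass over one saddle point and expected no intermediate.

B: Then let us walk the path. What do the quantities mean?

A: Two conventions. On the energies, barriers are counted from the minimum at the reactant end of the path; unless something else is named they are given in electronic energy, in the gas phase, at B3LYP-D3(BJ)/def2-SVP. On the electronic measures, the charges are IAO charges and the bond orders are of Wiberg's kind, in the IAO basis.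

B: Take a point on the way up and look at the ether bond and at the gap between C4 and C2.

A: In the calculation, at 26% of the stretch of the path in which the bonds change the electronic energy at B3LYP-D3(BJ)/def2-SVP in the gas phase is 19.4 kcal/mol above the minimum at the reactant end of the path, with C4-C2 at 2.51 Å (bond order 0.14), O8-C5 at 1.78 Å (0.62).

B: Where is the top?

A: Going on along the same stretch, the transition state comes at 40% of the stretch of the path in which the bonds change. As to its position, the blind forecast that the transition state would be central holds: judged by how far the bond changes have come, the transition state is central.

B: How high is it?

A: The path's own summit corresponds to a barrier in electronic energy above the minimum at the reactant end of the path at B3LYP-D3(BJ)/def2-SVP in the gas phase that comes to 21.9 kcal/mol. A single-point energy on the same geometries yields a barrier in electronic energy above the minimum at the reactant end of the path at ωB97M-V/def2-TZVP//B3LYP-D3(BJ)/def2-SVP in the gas phase that comes to 27.9 kcal/mol. Set against the estimate, the blind forecast of 30.0 kcal/mol for the barrier in electronic energy above the minimum at the reactant end of the path at B3LYP-D3(BJ)/def2-SVP in the gas phase was 8.1 kcal/mol too high.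

B: Which of the two bonds is further along there?

A: By the bond orders, O8-C5 is further along than C4-C2 at the transition state. Followed over the whole stretch, O8-C5 reaches half of its change at 37% of the stretch of the path in which the bonds change, and C4-C2 reaches half of its change at 58% of that stretch. The blind forecast that O8-C5 would change before C4-C2 along the path holds: along the path C4-C2 lags behind O8-C5.

B: Is there any pause between the two changes?

A: Concerning the form of the path, the forecast that the path would run in one stage holds: along the path the bonds change in one stage.

B: Finish near the product end, with the same two distances.

A: There the new carbon-carbon contact and the old ether contact can be checked again: at 96% of the stretch of the path in which the bonds change the electronic energy at B3LYP-D3(BJ)/def2-SVP in the gas phase is 4.8 kcal/mol below the minimum at the reactant end of the path, with C4-C2 at 1.70 Å (bond order 0.87), O8-C5 at 2.43 Å (0.04).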